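Both paths start from the same pair of molecules, the diene `CO[C:2]([CH:5]=[CH2:6])=[CH2:4]` and the partner `[CH2:7]=[S:9]`. The methoxy group stands on C2, the inner carbon of the diene, and C2 is bonded to C4. Each path joins the two ends of the diene, C4 and C6, to the two ends of the partner, C7 and S9. Each product holds a six-membered ring. The drawn bonds shift in the same way on both sides of the fork: C2-C4 drops to a single bond, C5-C6 drops to a single bond and C7-S9 drops to a single bond, while C2-C5 rises to a double bond.

The fork lies in which end meets which. The sulfur far from inner substituent path is drawn as `CO[C:2]([CH:5]=[CH2:6])=[CH2:4].[CH2:7]=[S:9]>>CO[C:2]1=[CH:5][CH2:6][S:9][CH2:7][CH2:4]1`: C4-C7 forms and C6-S9 forms, and the product is `CO[C:2]1=[CH:5][CH2:6][S:9][CH2:7][CH2:4]1`. In the product of this path the ring runs C2, C5, C6, S9, C7, C4. The sulfur near inner substituent path is drawn as `CO[C:2]([CH:5]=[CH2:6])=[CH2:4].[CH2:7]=[S:9]>>CO[C:2]1=[CH:5][CH2:6][CH2:7][S:9][CH2:4]1`: C6-C7 forms and C4-S9 forms, and the product is `CO[C:2]1=[CH:5][CH2:6][CH2:7][S:9][CH2:4]1`. In the product of this path the ring runs C2, C5, C6, C7, S9, C4, and the sulfur atom is bonded to C4, the neighbour of the methoxy-bearing carbon.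

For the discussion of both paths, the charges are IAO charges and the bond orders are of Wiberg's kind, in the IAO basis, at B3LYP-D3(BJ)/def2-SVP. What is open? How far have the two new bonds come at each transition state, and how evenly? How high is each barrier, and what gap separates the two? Where do the two transition states differ in the charge on the atoms being joined?

Take the sulfur far from inner substituent path. There the two forming bonds have made 25% of their change in bond order on average at the transition state of the sulfur far from inner substituent path. The sulfur near inner substituent path comes next, and there the two forming bonds have made 33% of their change in bond order on average at the transition state of the sulfur near inner substituent path. How do the two new bonds of this second path stand against each other? At the transition state of the sulfur near inner substituent path, C6-C7 and C4-S9 are about equally far along. For the position of these structures on the way from reactants to product, the transition state is early in both paths.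

Now the energies: unless something else is named, an energy here is an electronic energy at ωB97M-V/def2-TZVP on geometries from B3LYP-D3(BJ)/def2-SVP in the gas phase and a barrier is counted from the separated molecules. The gap between the two paths can then be stated: going from the sulfur far from inner substituent path to the sulfur near inner substituent path raises the barrier in electronic energy above the separated molecules at ωB97M-V/def2-TZVP//B3LYP-D3(BJ)/def2-SVP in the gas phase by 1.5 kcal/mol, from 7.3 kcal/mol to 8.8 kcal/mol. On these numbers, the sulfur far from inner substituent path is favoured over the sulfur near inner substituent path, of the paths computed. A second pair of barriers comes from the method used for the geometries: the barrier in electronic energy above the separated molecules at B3LYP-D3(BJ)/def2-SVP in the gas phase on the sulfur near inner substituent path, 2.4 kcal/mol, is higher than that on the sulfur far from inner substituent path, 1.0 kcal/mol. For the products at the other end of each path, the reaction energy in electronic energy between the separate, relaxed molecules of the two sides at ωB97M-V/def2-TZVP//B3LYP-D3(BJ)/def2-SVP in the gas phase on the sulfur far from inner substituent path, -48.0 kcal/mol, and that on the sulfur near inner substituent path, -47.4 kcal/mol, are about the same.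

What sets the two transition states apart? One question is how evenly the two new bonds have come, and here the synchronicity at the transition state of the sulfur near inner substituent path, 0.98, is larger than that at the transition state of the sulfur far from inner substituent path, 0.71. The charges are the other question. On the two ends of the diene, the calculation shows C4 with a charge of -0.33 e at the transition state of the sulfur far from inner substituent path and C6 with a charge of -0.23 e. The other path shows C4 with a charge of -0.33 e at the transition state of the sulfur near inner substituent path and C6 with a charge of -0.24 e. At the carbon end of the partner, the charge on C7 at the transition state of the sulfur near inner substituent path, -0.39 e, is more negative than that at the transition state of the sulfur far from inner substituent path, -0.34 e. For the sulfur atom at the other end of the partner, the charge on S9 at the transition state of the sulfur near inner substituent path, -0.05 e, is more positive than that at the transition state of the sulfur far from inner substituent path, -0.12 e.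

Does the charge on S9 at the transition state go along with the barrier in this pair?

In this pair the lower barrier in electronic energy above the separated molecules at ωB97M-V/def2-TZVP//B3LYP-D3(BJ)/def2-SVP in the gas phase goes with the more negative charge on S9 at the transition state.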